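`C[SiH:7](C)[C:5](c1cccc(Cl)c1)=[O:2]`

A: C5 is the carbonyl carbon. It carries O2 through a double bond, a benzene ring with a chlorine meta to C5, and the silicon Si7. Si7 bears two methyl groups and one hydrogen.

B: Show me the step as drawn.

A: It is `C[SiH:7](C)[C:5](c1cccc(Cl)c1)=[O:2]>>C[SiH:7](C)[O:2][C:5]c1cccc(Cl)c1`. Si7-O2 forms and Si7-C5 breaks, while C5-O2 drops to a single bond. On the right, C5 carries only the ring and O2.

B: What kind of step is that?

A: The step drawn here, read from left to right, is a 1,2-shift of silicon from carbon to oxygen in an acylsilane.

B: What would one expect from the structures alone?

A: The forecaster reasoned that silicon would be strongly drawn to oxygen and could accept extra coordination. It expected silicon to lean toward the oxygen lone pair while still attached to carbon. A bridged arrangement should come first, and the silicon-carbon bond should give way afterwards. The forecaster concluded that Si7-O2 would change before Si7-C5.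

B: And the position of the transition state?

A: The forecaster argued that the carbene would be far less stable than the ketone, so the transition state should be late.

B: What about the height?

A: The forecaster reasoned that the carbon-oxygen pi bond would have to be sacrificed and that the pull of silicon toward oxygen would repay it only in part. It judged that the barrier would be thermally reachable.

B: Any intermediate on the way?

A: The forecaster pictured bridging and the release of carbon as one continuous motion. The path would then run in one stage.

B: Now the calculation.

A: Unless something else is named, an energy here is an electronic energy at B3LYP-D3(BJ)/def2-SVP in the gas phase, and a barrier is counted from the minimum at the reactant end of the path. The charges are IAO charges and the bond orders are of Wiberg's kind, in the IAO basis.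

B: Where does the transition state lie?

A: The transition state comes at 32% of the stretch of the path in which the bonds change. Look at Si7-O2 and Si7-C5 there: 32% into the stretch of the path in which the bonds change, the electronic energy at B3LYP-D3(BJ)/def2-SVP in the gas phase stands at 36.5 kcal/mol above the minimum at the reactant end of the path; Si7-O2 is 1.86 Å long (bond order 0.42), Si7-C5 is 2.05 Å long (0.49).

B: How high is the barrier?

A: The calculation gives a 29.5 kcal/mol barrier in electronic energy above the minimum at the reactant end of the path at ωB97M-V/def2-TZVP//B3LYP-D3(BJ)/def2-SVP in the gas phase. Beside it stands a 36.5 kcal/mol barrier in electronic energy above the minimum at the reactant end of the path at B3LYP-D3(BJ)/def2-SVP in the gas phase. The blind forecast of 30.0 kcal/mol for the barrier in electronic energy above the minimum at the reactant end of the path at B3LYP-D3(BJ)/def2-SVP in the gas phase came out 6.5 kcal/mol too low.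

B: How far have the bond changes come at the transition state?

A: The blind forecast that the transition state would be late does not hold: judged by how far the bond changes have come at the transition state, 52% on average (under 40% early, over 60% late), the transition state is central; the per cent of the stretch says where it lies on the way, which is another measure.

B: Do Si7-O2 and Si7-C5 change together or one after the other?

A: The blind forecast that Si7-O2 would change before Si7-C5 along the path has the numbers leaning its way: they put Si7-O2 ahead, though not by enough on every measure for a firm call. Si7-O2 is further along than Si7-C5 at the transition state. Si7-O2 is half changed at 26% of the stretch of the path in which the bonds change, and Si7-C5 is half changed at 36% of that stretch.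

B: Does the path break into stages?

A: The blind forecast that the path would run in one stage holds: the path has a single stage.

B: What do Si7-O2 and Si7-C5 show beyond the transition state?

A: 76% into the stretch of the path in which the bonds change, the electronic energy at B3LYP-D3(BJ)/def2-SVP in the gas phase stands at 33.5 kcal/mol above the minimum at the reactant end of the path; Si7-O2 is 1.76 Å long (bond order 0.60), Si7-C5 is 2.37 Å long (0.15).

B: And the remaining stretch?

A: At 76% of that stretch the path is not yet at its end: the energy there lies 2.7 kcal/mol above the minimum at the product end of the path. The calculation puts the whole step at a reaction energy of 30.8 kcal/mol in electronic energy between the minima at the two ends of the path at B3LYP-D3(BJ)/def2-SVP in the gas phase.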